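The question: how high is the barrier of the step `F[C:7][F:4].Cl[C:1]#[C:3]c1ccccc1>>F[C:7]1([F:4])[C:1](Cl)=[C:3]1c1ccccc1` at each of the levels at hand, and what does it come to when counted from the complex of the two partners?

On the left, C7 carries two fluorine atoms and no other group. In the second molecule, C1 carries a chlorine atom and C3 carries a phenyl ring, and these two carbons are joined by a triple bond. On the right, C7 is joined to both C1 and C3, so two bonds form, C7-C1 and C7-C3. C1-C3 is drawn as a double bond on that side. The step drawn here, read from left to right, is an addition of a singlet carbene to an alkyne (a cyclopropene forms).

The saddle point of this step and the minima on both sides were optimised at B3LYP-D3(BJ)/def2-SVP, and the other two levels are single points on those geometries. Three things are open. What does going to each other level do to the barrier? What does each barrier come to? What are the reaction energies?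

What follows is electronic energy at B3LYP-D3(BJ)/def2-SVP in the gas phase, with each barrier counted from the separated molecules, wherever nothing else is named.

The first single point to take keeps the basis set of the geometry's own level. Set against B3LYP-D3(BJ)/def2-SVP, B3LYP/def2-SVP//B3LYP-D3(BJ)/def2-SVP raises the barrier, counted from the separated molecules, by 4.3 kcal/mol; both barriers are in electronic energy in the gas phase. The second single point is the one with a different basis set. Set against B3LYP-D3(BJ)/def2-SVP, M06-2X/6-31G(d)//B3LYP-D3(BJ)/def2-SVP raises the barrier, counted from the separated molecules, by 2.4 kcal/mol; both barriers are in electronic energy in the gas phase.

Now the barriers themselves, with the geometry's own level at the head and the single points in the order just taken. On the geometries optimised at B3LYP-D3(BJ)/def2-SVP, the saddle point's and those of the minima on both sides, the barrier in electronic energy above the separated molecules in the gas phase comes to 1.3 kcal/mol at B3LYP-D3(BJ)/def2-SVP, 5.6 kcal/mol at B3LYP/def2-SVP and 3.7 kcal/mol at M06-2X/6-31G(d).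

Next come the two sides of the step as separate molecules. The geometry's own level assigns the step a reaction energy of -61.2 kcal/mol in electronic energy between the separate, relaxed molecules of the two sides at B3LYP-D3(BJ)/def2-SVP in the gas phase. For the first single point the calculation has a reaction energy of -57.5 kcal/mol in electronic energy between the separate, relaxed molecules of the two sides at B3LYP/def2-SVP//B3LYP-D3(BJ)/def2-SVP in the gas phase. The second single point comes to a reaction energy of -62.0 kcal/mol in electronic energy between the separate, relaxed molecules of the two sides at M06-2X/6-31G(d)//B3LYP-D3(BJ)/def2-SVP in the gas phase.

One question remains: what happens to the barrier when the starting point is the complex of the two partners? For the saddle point the calculation has a barrier of 5.5 kcal/mol in electronic energy above the complex of the two partners at B3LYP-D3(BJ)/def2-SVP in the gas phase. Counted from the complex of the two partners the barrier in electronic energy at B3LYP-D3(BJ)/def2-SVP in the gas phase is 4.2 kcal/mol higher than counted from the separated molecules. Keep basis-set superposition in mind: with a double-zeta basis, partners that sit close use each other's basis functions, so the complex and the saddle point both come out a few kcal/mol too low relative to the separated molecules. Outside that comparison, for steps of this kind the more reliable ωB97M-V/def2-TZVP puts the reaction energy about 8 kcal/mol higher than M06-2X/6-31G(d) does, which would make it about -54 kcal/mol for this step.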